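A: In `CN(C)c1cc[c:3]([C:5](=O)[N:6]=[N+:4]=[N-:1])cc1` the carbonyl carbon C5 carries the ring through C3 and the azide chain through N6, with N4 and N1 at the end of that chain. A dimethylamino group stands para to C3.

B: Which bonds must change to reach `CN(C)c1ccc(N=C=O)cc1` and dinitrogen?

A: C3-N6 forms, C3-C5 breaks and N6-N4 breaks, all in the same step.

B: What would one expect for the height of that step?

A: The forecaster reasoned that the barrier would depend on how far N6-N4 had to stretch before C3 could bond to N6. The forecaster argued that the dimethylamino group should push density onto C3 and make it a better migrating group. The forecaster judged that the same group would also stabilize the acyl azide a little.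

B: And the overall energy?

A: The forecaster reasoned that releasing the azide unit as dinitrogen should give a large energy release. The new carbon-nitrogen bond and the isocyanate were thought to add to it.

B: Then let us have the calculation.

A: What follows is electronic energy at ωB97M-V/def2-TZVP on geometries from B3LYP-D3(BJ)/def2-SVP in the gas phase wherever nothing else is named, with each barrier counted from the reactant at its lowest located minimum. The climb comes out as a barrier of 32.7 kcal/mol in electronic energy above the reactant at its lowest located minimum at ωB97M-V/def2-TZVP//B3LYP-D3(BJ)/def2-SVP in the gas phase. The blind forecast of 27.0 kcal/mol for the barrier in electronic energy above the reactant at its lowest located minimum at ωB97M-V/def2-TZVP//B3LYP-D3(BJ)/def2-SVP in the gas phase was 5.7 kcal/mol too low.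

B: And the far end of the step?

A: The two products, set apart, give a -49.7 kcal/mol reaction energy in electronic energy between the separate, relaxed molecules of the two sides at ωB97M-V/def2-TZVP//B3LYP-D3(BJ)/def2-SVP in the gas phase. The blind forecast of -40.0 kcal/mol for the reaction energy in electronic energy between the separate, relaxed molecules of the two sides at ωB97M-V/def2-TZVP//B3LYP-D3(BJ)/def2-SVP in the gas phase was 9.7 kcal/mol too high.

B: What happens to the barrier in other kinds of energy?

A: Zero-point energy comes first, with a barrier of 29.6 kcal/mol in electronic energy with zero-point energy above the reactant at its lowest located minimum at ωB97M-V/def2-TZVP//B3LYP-D3(BJ)/def2-SVP in the gas phase. As enthalpy, the calculation has a barrier of 30.2 kcal/mol in enthalpy above the reactant at its lowest located minimum at ωB97M-V/def2-TZVP//B3LYP-D3(BJ)/def2-SVP in the gas phase. The harmonic treatment then gives a barrier of 28.5 kcal/mol in free energy (harmonic, 1 atm) above the reactant at its lowest located minimum at ωB97M-V/def2-TZVP//B3LYP-D3(BJ)/def2-SVP in the gas phase.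

B: And the soft vibrations?

A: The treatment after Grimme gives each vibration an entropy between that of a harmonic oscillator and that of a free rotor, the softer the vibration the closer to the rotor, while zero-point energy and enthalpy stay harmonic. With it, the saddle point stands at a barrier of 29.0 kcal/mol in free energy (low modes after Grimme, 1 atm) above the reactant at its lowest located minimum at ωB97M-V/def2-TZVP//B3LYP-D3(BJ)/def2-SVP in the gas phase.

B: And with the other standard state?

A: The harmonic treatment has a barrier of 28.5 kcal/mol in free energy (harmonic, 1 M) above the reactant at its lowest located minimum at ωB97M-V/def2-TZVP//B3LYP-D3(BJ)/def2-SVP in the gas phase. The Grimme treatment has a barrier of 29.0 kcal/mol in free energy (low modes after Grimme, 1 M) above the reactant at its lowest located minimum at ωB97M-V/def2-TZVP//B3LYP-D3(BJ)/def2-SVP in the gas phase.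

B: What about the minimum where the path itself begins?

A: Counted from there, the calculation has a barrier of 32.7 kcal/mol in electronic energy above the minimum at the reactant end of the path at ωB97M-V/def2-TZVP//B3LYP-D3(BJ)/def2-SVP in the gas phase.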